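What sits on the atoms that react in `O=C(C(F)(F)F)[C:2]#[N+:1][S-:5].CN(C)[C:4]#[N:6]>>CN(C)[c:4]1[s:5][n:1][c:2](C(=O)C(F)(F)F)[n:6]1`? On the left stand two molecules. In the nitrile sulfide `O=C(C(F)(F)F)[C:2]#[N+:1][S-:5]`, C2 carries a carbonyl group, and the carbon of that carbonyl carries a trifluoromethyl group. The remaining bonds of C2 run to N1. N1 stands between C2 and S5, with a formal plus charge on N1 and a formal minus charge on S5. S5 is the end of the chain and carries nothing further. In the nitrile `CN(C)[C:4]#[N:6]`, C4 carries a dimethylamino group, and N6 is the bare end of the triple bond.

As drawn, from left to right, this step is a 1,3-dipolar cycloaddition of a nitrile sulfide to a nitrile.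

Which atoms meet? The product `CN(C)[c:4]1[s:5][n:1][c:2](C(=O)C(F)(F)F)[n:6]1` gives the answer: C2 is now bonded to N6, and S5 is now bonded to C4. So C2-N6 forms and S5-C4 forms. These two new bonds join the ends of the chain C2, N1, S5 to the two ends of the triple bond between C4 and N6, so a ring closes.

What becomes of the two triple bonds? C2-N1 is drawn as a triple bond on the left and stands as a ring bond on the right. N6-C4 is drawn as a triple bond on the left and also stands as a ring bond on the right. Neither link is cut: C2 stays bonded to N1, and C4 stays bonded to N6. S5 also stays bonded to N1.

What does the product look like? It holds a five-membered ring of two carbons, two nitrogens and one sulfur. Going round it, the atoms run C4, S5, N1, C2, N6 and back to C4. The dimethylamino group remains on C4, and the carbonyl group with its trifluoromethyl group remains on C2. N6 lies between these two substituted carbons. S5 and N1 carry no substituent.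

Which bonds are to be watched along the path? They are C2-N6 and S5-C4. The first joins a carbon to a nitrogen, and that carbon bears the carbonyl group. The second joins a sulfur to a carbon, and that carbon bears the dimethylamino group.

A bond's progress is the share made of its change in Wiberg bond order from end to end of the path; the energies, electronic, in the gas phase, at B3LYP-D3(BJ)/def2-SVP, count from the complex of the two partners. The step has a barrier of 11.2 kcal/mol and a reaction energy of -51.7 kcal/mol. At the saddle point C2-N6 measures 1.93 Å (bond order 0.38) and S5-C4 measures 3.11 Å (bond order 0.10).

19%: so far, on the mean, the two forming bonds have come at the saddle point; over 55 steps of the class, computed alike, the median is 20%, and the middle eight tenths run from 17% to 22%: this step lies inside that span. These steps split at their median reaction energy, -51.7 kcal/mol: the more downhill half has its saddle points at a median of 18%, the other half at 21%: in this class the bonds have come less far at the saddle points of the more downhill steps; this step is of the more downhill half. Three classes, computed alike and ordered by their median reaction energies, each with that median and, behind it, the median of how far the bonds have come at its saddle points: this step's class, 55 steps: -51.7 kcal/mol, 20%; a [2+2] cycloaddition of a ketene with a carbonyl compound to a beta-lactone, 376 steps: -30.4 kcal/mol, 34%; a loss of dinitrogen from a diazirine to a carbene, 54 steps: +2.2 kcal/mol, 37%. On a next step of this step's class allow for 3 points to either side of the class's median: eight of ten or more of its steps lie within that; less far the more downhill that next step is. This step's reaction energy is better taken from ωB97M-V/def2-TZVP, which on the same geometries gives -61.6 kcal/mol. At ωB97M-V/def2-TZVP the median reaction energy for this step's class would be about -60 kcal/mol in place of -51.7 kcal/mol. At ωB97M-V/def2-TZVP the median reaction energy for the loss of dinitrogen from a diazirine to a carbene would be about -3 kcal/mol in place of +2.2 kcal/mol, so over half of the steps counted for it are downhill, not uphill.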